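The methoxycarbonyl member: `COC(=O)[C@@H:5](C)[C:8](=O)[CH:3]=[N+:2]=[N-:4]>>COC(=O)[C@@H:5](C)[CH:3]=[C:8]=O.[N:2]#[N:4]`

The 1,3-dioxolan-2-yl member: `C[C@@H:5](C1OCCO1)[C:8](=O)[CH:3]=[N+:2]=[N-:4]>>C[C@@H:5](C1OCCO1)[CH:3]=[C:8]=O.[N:2]#[N:4]`

Taken from left to right as drawn, the one reaction is a Wolff rearrangement and so is the other.

The two reactions differ in a single group on C5: a methoxycarbonyl group in the methoxycarbonyl member and, in the 1,3-dioxolan-2-yl member, a 1,3-dioxolan-2-yl group, attached through the ring carbon between the two ring oxygens. On the left-hand side of each reaction stands one molecule, a diazo ketone: C5 is bonded to the carbonyl carbon C8, and C8 to C3, which carries the diazo unit of N2 and N4. On the right-hand side stand two molecules, a ketene and dinitrogen. In the ketene, C5-C3 forms and C8-C3 rises to a double bond. C5-C8 is lost, and C3-N2 is lost. N2 and N4 make up the dinitrogen, where N2-N4 is drawn as a triple bond; the left-hand side draws it as a double bond. The changed group sits directly on C5, an atom whose bonds change, on each side of the reaction. C8 is the carbon neighbour of C5 in the diazo ketone, and C3 is its neighbour in the ketene.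

Two reaction energies within 1.0 kcal/mol of each other are too close to call; otherwise the more negative one is named as the lower; one definition serves both members: right-hand side less left-hand side, taken between the separate, relaxed molecules of the two sides; neither the level nor the medium changes: each number is a reaction energy at B3LYP-D3(BJ)/def2-SVP in the gas phase; structures are not part of the comparison: reactants and products are those of B3LYP-D3(BJ)/def2-SVP, and so are the harmonic frequencies; zero-point correction means adding, for each molecule, the energy that its harmonic vibrations keep at absolute zero. In electronic energy, -20.5 kcal/mol is computed as the reaction energy of the methoxycarbonyl member, -23.1 kcal/mol as that of the 1,3-dioxolan-2-yl member: the 1,3-dioxolan-2-yl member is lower in reaction energy by 2.6 kcal/mol. In the zero-point-corrected energy the methoxycarbonyl member shows a reaction energy of -23.5 kcal/mol, the 1,3-dioxolan-2-yl member one of -25.9 kcal/mol; the two differ by 2.4 kcal/mol, with the 1,3-dioxolan-2-yl member the lower. The 1,3-dioxolan-2-yl member's reaction energy less the methoxycarbonyl member's equals the energy of an exchange on paper, in which the 1,3-dioxolan-2-yl member's reaction runs forwards and the methoxycarbonyl member's backwards. The methoxycarbonyl member's reaction energy shifts by -3.0 kcal/mol between electronic energy and the zero-point-corrected energy; the 1,3-dioxolan-2-yl member's shifts by -2.8 kcal/mol; with its sign, the difference is -2.6 kcal/mol before and -2.4 kcal/mol after the change, 0.2 kcal/mol apart. For this class the count runs over 135 pairs, which draw on 108 reactions: this change of the kind of energy shifts a reaction energy by 2.8 kcal/mol and the difference within a pair by 0.1 kcal/mol, median sizes; in eight pairs out of ten the difference changes by at most 0.2 kcal/mol; 63 pairs can be ranked in electronic energy, and in the zero-point-corrected energy the ranking is unchanged in 58, reversed in none and lost, as too close, in 5; this pair is part of that count. On a further pair from this class, no correction is applied: the difference in electronic energy is taken over in the zero-point-corrected energy, and eight times out of ten that misses by 0.2 kcal/mol or less; of the 63 ranked pairs the ranking survives in 58; single reaction energies are shifted at least twice as much, 2.8 kcal/mol against 0.1 kcal/mol in the median; the accuracy of the harmonic treatment is not what these counts test. In this pair the difference changes by 0.2 kcal/mol, within the rule's 0.2 kcal/mol; the 1,3-dioxolan-2-yl member stays the lower member, in electronic energy and in the zero-point-corrected energy.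

How often such an estimate holds was counted on some computed cases of the class; for further cases it may hold less often.

The electronic reaction energies are better taken from ωB97M-V/def2-TZVP, which on the same geometries gives -32.6 kcal/mol for the methoxycarbonyl member and -35.0 kcal/mol for the 1,3-dioxolan-2-yl member.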